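I start where the forecaster started. It could see the structures, the bonds that change, the level and the medium. It could see no number of the calculation. I take the same position and write the step down: `c1cc([C:1]([O:8][CH2:7][C:6]#[CH:5])=[CH2:9])ccn1>>c1cc([C:1](=[O:8])[CH2:9][CH:5]=[C:6]=[CH2:7])ccn1`. The step drawn here, read from left to right, is a propargyl Claisen-type [3,3]-sigmatropic rearrangement to an allene.

I read the drawing. C1 carries the pyridine ring, O8 and a double bond to the methylene carbon C9. O8 is joined to the methylene carbon C7, and C7 is joined to C6. C6 is triply bonded to the terminal carbon C5. Six atoms make up the ring of the transition state: C1, O8, C7, C6, C5 and C9. C9-C5 forms. O8-C7 breaks. C1-O8 rises to a double bond, and C9-C1 drops to a single bond. C7-C6 rises to a double bond, and C6-C5 drops from a triple to a double bond. On the right side, C1 is a ketone carbon, and C5, C6 and C7 make up the allene.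

Now the forecast, one thought at a time. The forecaster reasoned that the carbonyl emerging at C1 would be conjugated with the pyridine ring. It argued that this ring would make C9 less electron-rich but would strengthen the developing carbon-oxygen double bond. The forecaster expected a small net acceleration from that pair of effects. The forecaster expected an extra cost from the terminal alkyne, since the new bond would go to a linear carbon that would have to bend toward the allene. The forecaster judged that the barrier would come out where these effects would offset each other.

The geometry comes next. The forecaster reasoned that the oxygen lone pair and the incipient carbonyl would drive the cleavage of O8-C7. The forecaster guessed one stretched distance for that bond and another for C9-C5. The forecaster concluded that the transition state would be central.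

That is the forecast. I turn to the calculation and take one question at a time. Before any energy, I fix the convention. The level is ωB97M-V/def2-TZVP//B3LYP-D3(BJ)/def2-SVP in the gas phase and the energies are given in electronic energy, unless something else is named; a barrier is counted from the reactant at its lowest located minimum.

How high is the climb? The calculation gives a barrier of 29.6 kcal/mol in electronic energy above the reactant at its lowest located minimum at ωB97M-V/def2-TZVP//B3LYP-D3(BJ)/def2-SVP in the gas phase. The blind forecast of 30.0 kcal/mol for the barrier in electronic energy above the reactant at its lowest located minimum at ωB97M-V/def2-TZVP//B3LYP-D3(BJ)/def2-SVP in the gas phase was 0.4 kcal/mol too high, which counts as a hit. And the whole step? Next comes a -24.4 kcal/mol reaction energy in electronic energy between the separate, relaxed molecules of the two sides at ωB97M-V/def2-TZVP//B3LYP-D3(BJ)/def2-SVP in the gas phase.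

Now the two drawn bonds, one at a time. The new bond ends up as C9-C5 measuring 1.52 Å at the product end of the path. The optimised structure has C9-C5 measuring 2.06 Å at the transition state. The forecast of 2.25 Å for C9-C5 was 0.19 Å too long. The breaking bond begins as O8-C7 measuring 1.43 Å at the reactant end of the path. The optimised structure then carries O8-C7 measuring 1.65 Å at the transition state. The forecast of 1.95 Å for O8-C7 was 0.30 Å too long.

I move on to the electrons. The charges are IAO charges and the bond orders are of Wiberg's kind, in the IAO basis, at B3LYP-D3(BJ)/def2-SVP. The two drawn bonds stand at C9-C5 with a bond order of 0.42 at the transition state and O8-C7 with a bond order of 0.65. At C1 I find C1-O8 with a bond order of 1.24 and C9-C1 with a bond order of 1.43. Around C6 I find C7-C6 with a bond order of 1.27 and C6-C5 with a bond order of 2.40.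

Charges next, each atom with its own pair. I find O8 with a charge of -0.36 e at the reactant end of the path, then O8 with a charge of -0.38 e at the transition state. I find C7 with a charge of -0.05 e at the reactant end of the path, then C7 with a charge of -0.09 e at the transition state.

What carries the motion? The saddle has a single imaginary frequency of 486i cm-1. C9-C5 makes up 67% of the stretching of the two forming and breaking bonds in the imaginary mode, and O8-C7 makes up 33% of the stretching of the two forming and breaking bonds in the imaginary mode. Along the path the bonds change in one stage.

How far have the two bonds come? C9-C5 has covered 42% of the way to its product bond order at the transition state. O8-C7 has covered 31% of the way to its product bond order. The two forming and breaking bonds have made 36% of their change in bond order on average. The blind forecast that the transition state would be central does not hold: the saddle point is early.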